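Four bonds matter in this step, `CC(=O)O[c:3]1nc[cH:2][n:9][n:7]1.COC(=O)C[C:5]#[CH:6]>>COC(=O)C[c:5]1[cH:2]cn[c:3](OC(C)=O)[cH:6]1.[N:9]#[N:7]`: C3-C6 and C2-C5 have to form, and C3-N7 and N9-C2 have to break. Take stock of who is who: partner A is `CC(=O)O[c:3]1nc[cH:2][n:9][n:7]1`, which bears C2, C3, N7 and N9, and partner B is `[CH:6]#[C:5]CC(=O)OC`, which bears C5 and C6. Partner A is a six-membered ring with three ring nitrogens. In it, C3 carries the acetyloxy group and C2 a hydrogen, and N7 and N9 are the neighbours that depart as dinitrogen. On partner B, C5 carries the methylene group leading to the methyl ester, and C6 carries a hydrogen. As drawn, from left to right, this step is a Diels-Alder reaction of a triazine or pyridazine with an alkyne in which dinitrogen leaves in the same kinetic step. From the saddle point the path followed at this level leads down to the aromatic ring and dinitrogen and passes the bicyclic adduct's geometry without stopping at a minimum.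

So what do you ask of this step? Do C3-C6 and C2-C5 form in unison, or does one run ahead? Do the two bonds to nitrogen keep pace with them? And where on the path does the saddle point stand?

Look at the saddle point, then. The optimised structure has 2.12 Å for C3-C6 and 2.21 Å for C2-C5 and 1.38 Å for C3-N7 and 1.38 Å for N9-C2 at the transition state. How far has each bond come? Keep in mind that by bond order is meant the Wiberg bond order in the IAO basis, by charge the IAO charge, at B3LYP-D3(BJ)/def2-SVP. C3-C6 has made 27% of its change in bond order at the transition state, and C2-C5 has made 23% of its change in bond order. For the two bonds to nitrogen, C3-N7 has made 17% of its change in bond order, and N9-C2 has made 16% of its change in bond order. Along the path C3-C6 and C2-C5 change together, and along the path N9-C2 and C3-N7 change together. As for the sequence between the pairs, along the path C3-C6 changes before C3-N7. The four forming and breaking bonds have made 21% of their change in bond order on average at the transition state. Where does that put you on the path? This is an early transition state, and the path runs in two stages through a single transition state, with no minimum between them.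

What is moving at this point? The saddle point has a single imaginary frequency of 527i cm-1. Of the stretching of the four forming and breaking bonds in the imaginary mode, C3-C6 makes up 52%, and of the stretching of the four forming and breaking bonds in the imaginary mode, C2-C5 makes up 45%.

And the charges on the pair of carbons joined by C3-C6? On partner B you find -0.23 e on C6 at the reactant end of the path and -0.19 e on C6 at the transition state. On partner A you find 0.41 e on C3 at the reactant end of the path and 0.38 e on C3 at the transition state.

Now the energies. For all that comes, unless something else is named, barriers are counted from the complex of the two partners and given in electronic energy, in the gas phase, at ωB97M-V/def2-TZVP//B3LYP-D3(BJ)/def2-SVP. How high is the climb? The calculation gives a 31.7 kcal/mol barrier in electronic energy above the complex of the two partners at ωB97M-V/def2-TZVP//B3LYP-D3(BJ)/def2-SVP in the gas phase. What does it cost to bend each partner into shape? The electronic distortion energy of partner A at B3LYP-D3(BJ)/def2-SVP in the gas phase, 24.4 kcal/mol, is larger than that of partner B, 14.1 kcal/mol. Against that stands an electronic interaction energy of -20.6 kcal/mol between the two distorted partners at the transition state at B3LYP-D3(BJ)/def2-SVP in the gas phase. And where does the step end? Dinitrogen and the new ring stand at the close of the path, with a reaction energy that comes to -96.5 kcal/mol in electronic energy between the minima at the two ends of the path at ωB97M-V/def2-TZVP//B3LYP-D3(BJ)/def2-SVP in the gas phase.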